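Bonds to make and break, by atom label, in `C[O:8][C@H:9](C)[CH2:5][NH:6]C>>C[O:8][CH2:5][C@H:9](C)[NH:6]C`: C9-N6 and C5-O8 form, C9-O8 and C5-N6 break. In this step, as in every member of its class, a carbon-nitrogen bond forms, a carbon-oxygen bond forms, a carbon-nitrogen bond breaks and a carbon-oxygen bond breaks; the members are steps that start from one molecule, all from two public data sets and recomputed here. The sorting looks at the changing bonds and at which of them share an atom, at nothing beyond in the molecule; the members hold up to 10 non-hydrogen atoms.

The reactant is one open-chain molecule, neutral as drawn, with a secondary amine and a methyl ether on neighbouring carbons. C5 is a methylene carbon carrying the amine nitrogen N6, and N6 bears one methyl group and one hydrogen. C9, directly joined to C5, is a stereocentre with one methyl group, one hydrogen and the ether oxygen O8. O8 bears a methyl group of its own. N6 and O8 stand on adjacent carbons, so the four reacting atoms are these two carbons and these two heteroatoms. At the saddle point they form a ring of four atoms. What is new in the product is the placing of the heteroatoms: C9 now bears N6 next to its methyl group and hydrogen, and C5, at the end of the chain, is a methylene carbon bearing O8, so the amine nitrogen stands on the branched carbon and the ether oxygen on the terminal one.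

Gas phase, electronic energies, barriers from the minimum at the reactant end of the path; the geometries come from B3LYP-D3(BJ)/def2-SVP. This step's barrier is 82.3 kcal/mol at B3LYP/def2-SVP and 81.9 kcal/mol at B3LYP-D3(BJ)/def2-SVP: it moves by -0.4 kcal/mol. Of its class 107 steps are computed alike: for them that move has a median of -0.2 kcal/mol, and eight of ten lie between -0.8 kcal/mol and +0.3 kcal/mol: this step lies inside that span. In the median the class hardly moves, by -0.2 kcal/mol: what matters is the allowance; what carries over to a next step computed alike is the barrier at B3LYP/def2-SVP plus the class's median, with an allowance of 0.6 kcal/mol, as an estimate of the barrier at B3LYP-D3(BJ)/def2-SVP: in the class itself that held for eight of ten or more of the steps. If nothing is added, this step's barrier at B3LYP/def2-SVP is 0.4 kcal/mol off the one at B3LYP-D3(BJ)/def2-SVP; once the median is added the distance is 0.2 kcal/mol (the sum: 82.1 kcal/mol): within the allowance. This step is one of the 107 steps counted.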